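`C[C:4](C)(C)[CH:7]=O.O=[C:9]=[CH2:6]`

Two bonds have to be made, C4-C9 and C6-C7, and one has to be broken, C4-C7, in this step: `C[C:4](C)(C)[CH:7]=O.O=[C:9]=[CH2:6]>>C[C:4](C)(C)[C:9](=O)[CH2:6][CH:7]=O`. The steps classed with this one are steps that start from two molecules, taken from a public data set and computed anew; they share one pattern of bonds with it: two carbon-carbon bonds form, a carbon-carbon bond breaks and a carbon-carbon double bond becomes a single bond. Of a structure only the changing bonds, and which of them have an atom in common, decide on membership; 10 non-hydrogen atoms is the largest member's size.

One molecule is the aldehyde `C[C:4](C)(C)[CH:7]=O`. Its C7 is the aldehyde carbon: it carries one hydrogen and a doubly bonded oxygen, and a single bond joins it to C4. C4 bears three methyl groups, a tert-butyl group on the aldehyde carbon. The other molecule is ketene, `[CH2:6]=[C:9]=O`, a chain of three non-hydrogen atoms. C6 is its methylene end, with two hydrogens, and C9 is the central carbon, double-bonded to C6 and to an oxygen. C4-C7 breaks. C4, with its three methyl groups, is joined to C9 as C4-C9 forms, and C7, with its hydrogen and oxygen, is joined to the methylene end as C6-C7 forms. C6-C9 drops to a single bond. At the saddle point C4, C9, C6 and C7 form a ring of four atoms. What is new in the product `C[C:4](C)(C)[C:9](=O)[CH2:6][CH:7]=O` is a ketone at C9, which now bears the tert-butyl group, and a methylene C6 that links C9 to the aldehyde carbon C7.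

In this class two molecules meet at the saddle point; its barriers here are measured from the separated molecules, at B3LYP-D3(BJ)/def2-SVP, gas phase, on that level's own geometries and harmonic frequencies. At absolute zero the vibrations still hold energy, the zero-point energy; its change up to the saddle point corrects the electronic barrier. The electronic barrier of this step, 62.2 kcal/mol, becomes 63.4 kcal/mol with zero-point energy: the correction amounts to +1.2 kcal/mol. The class is counted over 186 steps: their median correction is +0.9 kcal/mol, and four in five of them fall between +0.1 kcal/mol and +1.5 kcal/mol; the step told here lies inside that range. On a further step of the class add 0.9 kcal/mol to the electronic barrier and keep a margin of 0.8 kcal/mol: that held in at least four of five counted steps. The rule's answer for this step is 63.1 kcal/mol, the calculated barrier 63.4 kcal/mol; they part by 0.3 kcal/mol: inside the margin.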